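We start with what is on the board before anything changes. The reactant is an amidine: a central carbon with a methyl group, a double bond to a nitrogen bearing a methyl group, and a single bond to a nitrogen bearing an amino group and a vinyl group.

`C=[CH:4][N:7](N)/[C:9](C)=[N:8]/C>>C=[CH:4][N:8](C)/[C:9](C)=[N:7]/N`

The vinyl group changes nitrogens: C4-N8 forms, N7-C4 breaks, and the reacting atoms close a ring of four atoms at the transition state.

In the order reactant end of the path, transition state, product end, the bonds that change have these Wiberg orders (IAO basis, at B3LYP-D3(BJ)/def2-SVP): C4-N8 0.02, 0.69, 1.11; N7-C4 1.11, 0.64, 0.01; N7-C9 1.08, 1.34, 1.71; C9-N8 1.77, 1.46, 1.10.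

C4 is the vinyl carbon that is attached to nitrogen on both sides of the arrow, and the calculation finds that of the bonds that form or break, C4-N8, which forms, has come furthest at the transition state, 62% of its change in bond order, and N7-C4, which breaks, least, 43%.

The transition state has a single imaginary frequency of 493i cm-1; the stretching of the two forming and breaking bonds in that mode is shared about evenly: N7-C4 51%, C4-N8 49%.

Atom by atom, the IAO charge, at B3LYP-D3(BJ)/def2-SVP, in e at the reactant end of the path, the transition state, the product end: C4 -0.04, 0.04, -0.04; N7 -0.05, -0.16, -0.26; C9 0.25, 0.29, 0.20; N8 -0.36, -0.16, -0.14.

N7 is the nitrogen that carries the amino group, singly bonded to the amidine carbon C9 in the reactant drawing and doubly bonded to it in the product drawing. In the computed charges, on the way to the transition state N7 has become more negative by 0.11 e: the largest such shift among the labelled atoms.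

N8 is the nitrogen with the methyl group, the imine end of the reactant drawing and the place where the vinyl group arrives. For this atom, on the way to the transition state N8 has become more positive by 0.20 e: the largest such shift among the labelled atoms.

Added up over the changing bonds that end at one atom, the Wiberg orders at the reactant end of the path, at the transition state and at the product end come to: N7 (N7-C4 and N7-C9): 2.19, 1.98, 1.72, at the transition state neither lowest nor highest by as much as 0.10; N8 (C4-N8 and C9-N8): 1.79, 2.15, 2.21, at the transition state neither lowest nor highest by as much as 0.10.

For the passage of the vinyl carbon C4 through the ring of four atoms, we have a barrier in electronic energy above the minimum at the reactant end of the path at ωB97M-V/def2-TZVP//B3LYP-D3(BJ)/def2-SVP in the gas phase that comes to 53.1 kcal/mol.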